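The bonds to be made and broken are read from the labelled reaction `CC(C)(C)[C:10]([N-:7][N+:6]#[C:1]C)=[C:9](C)[CH3:5]>>CC(C)(C)/[C:10](=[N:7]/[N:6]=[CH:1]/C)[C:9](C)=[CH2:5]`.

The step drawn here, read from left to right, is a [1,6] shift of hydrogen from a methyl group, cis to the dipole on the far carbon of the vinyl group, to the nitrile carbon of an N-vinyl nitrile imine, giving an azine. This shift is one of two rival steps of this nitrile imine, and this calculation does not show it to beat the other, ring closure to a 4H-pyrazole.

H5-C5 breaks and H5-C1 forms, and H5 passes from C5 to C1. In the reactant, C1 is triply bonded to N6 and carries a methyl group. N6 bears a formal positive charge and N7 a formal negative charge, with a single bond N6-N7 between them. N7 is bonded to C10, which carries a tert-butyl group and is doubly bonded to C9. C9 carries two methyl groups, and C5 is the carbon of one of them. In the azine, N6-C1 is drawn as a double bond, and C1 holds the former H5 beside its methyl group. C10-N7 rises to a double bond, C9-C10 drops to a single bond, and C5-C9 rises to a double bond. C5 is now a methylene end, and C9 carries one methyl group. Neither nitrogen bears a formal charge in the azine.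

Every structure stays as optimised in the gas phase; a solvent model changes the energy alone; the barriers told here are electronic energies, all at B3LYP-D3(BJ)/def2-SVP; the zero of every barrier is the reactant at its lowest located minimum. The barrier of this step is 17.8 kcal/mol in the gas phase, 17.7 kcal/mol in a conductor-like polarizable continuum model of acetonitrile; the shift with the change of medium is -0.1 kcal/mol. With 99 steps of this class counted, the median shift of the barrier is -0.7 kcal/mol; eight of ten lie between -1.1 kcal/mol and -0.3 kcal/mol; this step belongs to those counted and lies above that span. When a further step of the class is taken up, take 0.7 kcal/mol off the value in the gas phase, and the result estimates that step's barrier in the conductor-like model of acetonitrile, plus or minus 0.4 kcal/mol, the span's greatest distance from the median; the margin is as wide as the shift scatters in the class and says nothing of a model's accuracy; the margin of this class is larger than half of its median shift (0.4 kcal/mol against 0.7 kcal/mol): in eight of ten counted steps the barrier shifts the same way, by -1.1 kcal/mol at one end and -0.3 kcal/mol at the other, so the class gives the direction and not the size. Taking this step as the case, 17.8 kcal/mol less 0.7 kcal/mol is 17.1 kcal/mol, beside 17.7 kcal/mol computed in the conductor-like model of acetonitrile, and that leaves 0.6 kcal/mol, outside the margin; without the 0.7 kcal/mol of the rule the gap is 0.1 kcal/mol, the smaller of the two: here the 0.7 kcal/mol takes the estimate further off.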